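Exam question: for the step `FC(F)(F)/[CH:9]=[CH:6]/[CH:7]=[CH2:1].O=[N+]([O-])/[CH:2]=[CH:4]/C(F)(F)F>>O=[N+]([O-])[C@@H:2]1[CH2:1][CH:7]=[CH:6][C@@H:9](C(F)(F)F)[C@H:4]1C(F)(F)F`, how high is the barrier, and what value does it take at other levels applied to the same structures?

The ring of atoms in which the bonds change has six members at the saddle point: C1, C7, C6, C9, C4 and C2. This transition state is exo, with the nitro group as the reference group. The step drawn here, read from left to right, is a Diels-Alder reaction.

The drawn structures give the rest of the picture. In `[CH2:1]=[CH:7]/[CH:6]=[CH:9]/C(F)(F)F`, C1 is the methylene end of the chain and C9 carries a trifluoromethyl group. In `O=[N+]([O-])/[CH:2]=[CH:4]/C(F)(F)F`, C2 carries the nitro group and C4 carries a trifluoromethyl group. The new bonds are C1-C2 and C9-C4. C1-C7 drops to a single bond, C6-C9 drops to a single bond, C2-C4 drops to a single bond and C7-C6 rises to a double bond. The product `O=[N+]([O-])[C@@H]1CC=C[C@@H](C(F)(F)F)[C@H]1C(F)(F)F` holds a ring of six carbon atoms.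

The saddle point and the minima on both sides were optimised at B3LYP-D3(BJ)/def2-SVP in the gas phase. Every other level here is a single point on those structures. How high is the barrier at the level of the optimisation? How far from that value does each single point lie, and what reaction energy comes with it?

The level is B3LYP-D3(BJ)/def2-SVP in the gas phase, the energies are given in electronic energy and a barrier is counted from the separated molecules, unless something else is named. For this step the calculation gives a barrier of 6.4 kcal/mol at B3LYP-D3(BJ)/def2-SVP in the gas phase, in electronic energy, above the separated molecules. With it goes a reaction energy of -50.2 kcal/mol at B3LYP-D3(BJ)/def2-SVP in the gas phase, in electronic energy, between the separate, relaxed molecules of the two sides.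

The basis set is the next thing to replace, and on the same geometries the result is a barrier of 6.0 kcal/mol at B3LYP-D3(BJ)/6-31G(d)//B3LYP-D3(BJ)/def2-SVP in the gas phase, in electronic energy, above the separated molecules. Beside it stands a reaction energy of -49.9 kcal/mol at B3LYP-D3(BJ)/6-31G(d)//B3LYP-D3(BJ)/def2-SVP in the gas phase, in electronic energy, between the separate, relaxed molecules of the two sides. Set against B3LYP-D3(BJ)/def2-SVP, B3LYP-D3(BJ)/6-31G(d)//B3LYP-D3(BJ)/def2-SVP moves the barrier, counted from the separated molecules, by 0.4 kcal/mol: the two values count as about the same; both barriers are in electronic energy in the gas phase.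

Now the basis set stays and the functional is replaced, which brings a barrier of 7.6 kcal/mol at M06-2X/6-31G(d)//B3LYP-D3(BJ)/def2-SVP in the gas phase, in electronic energy, above the separated molecules. Beside it, on the same geometries, stands a reaction energy of -57.6 kcal/mol at M06-2X/6-31G(d)//B3LYP-D3(BJ)/def2-SVP in the gas phase, in electronic energy, between the separate, relaxed molecules of the two sides. Set against B3LYP-D3(BJ)/def2-SVP, M06-2X/6-31G(d)//B3LYP-D3(BJ)/def2-SVP raises the barrier, counted from the separated molecules, by 1.2 kcal/mol; both barriers are in electronic energy in the gas phase.

The remaining level differs in functional and basis set alike, and on these structures it has a barrier of 14.9 kcal/mol at ωB97X-D/6-311+G(d,p)//B3LYP-D3(BJ)/def2-SVP in the gas phase, in electronic energy, above the separated molecules. Its counterpart for the whole step is a reaction energy of -49.5 kcal/mol at ωB97X-D/6-311+G(d,p)//B3LYP-D3(BJ)/def2-SVP in the gas phase, in electronic energy, between the separate, relaxed molecules of the two sides. Set against B3LYP-D3(BJ)/def2-SVP, ωB97X-D/6-311+G(d,p)//B3LYP-D3(BJ)/def2-SVP raises the barrier, counted from the separated molecules, by 8.5 kcal/mol; both barriers are in electronic energy in the gas phase.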